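`FC(F)(F)[C:1]1=[C:8](C2CC2)[C@@H:2]2CC[C@H:7]1[C:6]2=[O:4]>>[O+:4]#[C-:6].FC(F)(F)[C:1]1=[CH:7]CC[CH:2]=[C:8]1C1CC1`

`Fc1cccc([C:8]2=[C:1](C(F)(F)F)[C@@H:7]3CC[C@H:2]2[C:6]3=[O:4])c1>>[O+:4]#[C-:6].Fc1cccc([C:8]2=[CH:2]CC[CH:7]=[C:1]2C(F)(F)F)c1`

The two reactions drawn here belong to one class: read from left to right, each is a cheletropic loss of carbon monoxide from a cyclic ketone to a diene.

Both the cyclopropyl member and the 3-fluorophenyl member start from the same bicyclic ketone frame: a six-membered carbon ring whose two opposite positions are spanned by a one-carbon carbonyl bridge. In each reactant, the bridgehead carbons C2 and C7 are both bonded to the carbonyl carbon C6, which carries O4. The bridgeheads are joined on one side by two methylene groups and on the other by the alkene C1=C8, with C7 bonded to C1 and C2 bonded to C8. A trifluoromethyl group sits on C1 in both members. The reaction breaks two bonds, C2-C6 and C7-C6, and the drawing shows no new connection between atoms. Within the ring, C8-C1 drops to a single bond, while C2-C8 and C1-C7 each rise to a double bond; outside it, C6-O4 rises to a triple bond. The one changed group stands on C8: a cyclopropyl ring in the cyclopropyl member and a 3-fluorophenyl ring in the 3-fluorophenyl member. C8 is an end of neither breaking bond, but it is directly bonded to C2, which loses its bond to C6. The products of each reaction are carbon monoxide, made up of C6 and O4, and a six-membered ring diene. This diene retains the two methylene groups, has a hydrogen on each of C2 and C7, and carries the trifluoromethyl group on C1 and the changed group on C8.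

A barrier means, for both members, the height above the reactant at its lowest located minimum; the kind of energy and the medium stay the same throughout: electronic energy, in the gas phase; a gap is called only where it is larger than 1.0 kcal/mol; the geometries come from B3LYP-D3(BJ)/def2-SVP for both levels.

At B3LYP/def2-SVP, the cyclopropyl member has a barrier of 37.6 kcal/mol and the 3-fluorophenyl member one of 36.4 kcal/mol: the 3-fluorophenyl member has the lower barrier, by 1.2 kcal/mol.

The cyclopropyl member comes to a barrier of 36.7 kcal/mol at B3LYP-D3(BJ)/def2-SVP, the 3-fluorophenyl member to one of 35.4 kcal/mol; the 3-fluorophenyl member's is the lower by 1.3 kcal/mol.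

Set against B3LYP/def2-SVP, B3LYP-D3(BJ)/def2-SVP moves the cyclopropyl member's barrier by -0.9 kcal/mol and the 3-fluorophenyl member's by -1.0 kcal/mol; with its sign, as the 3-fluorophenyl member's barrier less the cyclopropyl member's, the gap reads -1.2 kcal/mol and then -1.3 kcal/mol: a move of 0.1 kcal/mol.

Over 320 counted pairs, made of 264 reactions of this class, by size, the median move is 1.0 kcal/mol for a barrier and 0.3 kcal/mol for a gap, and eight gaps of ten move by 0.6 kcal/mol or less; 129 of the pairs have a gap that is called at B3LYP/def2-SVP: at B3LYP-D3(BJ)/def2-SVP the order is kept in 110 of these, turned round in none and too close to call in 19; this pair is among those counted.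

If a further pair of this class is in question, the gap at B3LYP-D3(BJ)/def2-SVP is usually found within 0.6 kcal/mol of the gap at B3LYP/def2-SVP; a barrier by itself moves by 1.0 kcal/mol in the median, at least twice as far as a gap (0.3 kcal/mol); these numbers leave aside how near either level comes to the truth.

The gap of this pair moves by 0.1 kcal/mol, which lies within the 0.6 kcal/mol that covers eight cases of ten; and the order stands: the lower barrier is the 3-fluorophenyl member's at B3LYP/def2-SVP and at B3LYP-D3(BJ)/def2-SVP.

How often such an estimate holds was counted on some computed cases of the class; for further cases it may hold less often.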